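`O=[C:1]=[CH:2]Br.N#Cc1cccc([CH:8]=[O:4])c1>>N#Cc1cccc([C@@H:8]2[C@@H:2](Br)[C:1](=O)[O:4]2)c1`

`O=[C:1]=[CH:2]Br.FC(F)[CH:8]=[O:4]>>O=[C:1]1[C@H:2](Br)[C@@H:8](C(F)F)[O:4]1`

One class holds both reactions shown: taken from left to right as drawn, either one is a [2+2] cycloaddition of a ketene with a carbonyl compound to a beta-lactone.

One group gets swapped between the two structures: the substituent on C8 is 3-cyanophenyl in the 3-cyanophenyl member and difluoromethyl in the difluoromethyl member. Left-hand side, both members: two separate molecules. One is the ketene, with C1 doubly bonded to its oxygen and to C2, and with bromine and hydrogen on C2. The other is an aldehyde, with C8 doubly bonded to O4 and carrying hydrogen plus the varied group. Right-hand side, both members: one molecule, a beta-lactone with a four-membered ring. Ring path, for later: C1 to C2 to C8 to O4 and back to C1, with C1 as the carbonyl carbon. Two new bonds on the right: C2-C8 forms and C1-O4 forms. C2-C1 drops to a single bond, and C8-O4 drops to a single bond. The varied group sits directly on C8, one of the atoms whose bonds change: on the left it hangs on the aldehyde carbon, on the right on a ring carbon whose ring neighbours are C2 and O4. In the 3-cyanophenyl member, the cyano group stands further off, meta to the benzene carbon attached to C8.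

Structures are not part of the comparison: reactants and products are the gas-phase ones in both media; what is compared throughout is the electronic reaction energy at B3LYP-D3(BJ)/def2-SVP; lower means further towards the negative; at 1.0 kcal/mol or less apart, two reaction energies are too close to call; either member's reaction energy is a difference between the separate, relaxed molecules of the two sides: right-hand side less left-hand side.

The 3-cyanophenyl member's reaction energy in the gas phase amounts to -31.7 kcal/mol, the difluoromethyl member's to -40.4 kcal/mol, so that the difluoromethyl member lies 8.7 kcal/mol lower.

The 3-cyanophenyl member has a reaction energy of -32.2 kcal/mol in a conductor-like polarizable continuum model of acetonitrile, the difluoromethyl member one of -41.2 kcal/mol; the difluoromethyl member's reaction energy is the lower of the two, by 9.0 kcal/mol.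

Subtracting the 3-cyanophenyl member's reaction energy from the difluoromethyl member's gives the energy of a formal exchange: the difluoromethyl member's reaction forwards, the 3-cyanophenyl member's backwards.

The shifts from the gas phase to the conductor-like model of acetonitrile are -0.5 kcal/mol (the 3-cyanophenyl member) and -0.8 kcal/mol (the difluoromethyl member); the difference reads -8.7 kcal/mol in the gas phase and -9.0 kcal/mol in the conductor-like model of acetonitrile and so changes by 0.3 kcal/mol.

Within the class (461 counted pairs from 357 reactions), a reaction energy shifts by 0.5 kcal/mol in the median, a difference by 0.3 kcal/mol (sizes only); eight in ten differences change by 0.8 kcal/mol at most; 393 pairs can be ranked in the gas phase, and in the conductor-like model of acetonitrile the ranking is unchanged in 383, reversed in none and lost, as too close, in 10; this pair was itself counted.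

For one more pair from the class, take the difference in the conductor-like model of acetonitrile to be its value in the gas phase: within 0.8 kcal/mol of that value eight times out of ten; of the 393 ranked pairs the ranking survives in 383; the 0.3 kcal/mol of a difference compares with 0.5 kcal/mol for a reaction energy on its own: larger, though not double; agreement between the two settings is counted; the accuracy of the continuum model is a separate matter.

Carried over unchanged, this pair's difference would be off by 0.3 kcal/mol, within the 0.8 kcal/mol allowed; the difluoromethyl member stays the lower member, in the gas phase and in the conductor-like model of acetonitrile.

How often such an estimate holds was counted on some computed cases of the class; for further cases it may hold less often.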